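`C[C:1](=[CH2:6])/[CH:5]=[C:9](\N)O`

Look with me at the ring of atoms in which the bonds change: C1, C5, C9 and C6, a ring of four atoms at the saddle point. You start from the open chain `C[C:1](=[CH2:6])/[CH:5]=[C:9](\N)O`. Read it off with me. C1 carries a methyl group and is drawn with a double bond to the methylene carbon C6. C1 is also joined by a single bond to C5, and C5 is drawn with a double bond to C9, the carbon that bears both the amino group and the hydroxyl group. Where do you end? At `C[C:1]1=[CH:5][C:9](N)(O)[CH2:6]1`.

What has to happen between the two drawings? Take the bonds one at a time. C9-C6 forms, and that new bond joins the two ends of the chain. C9-C5 drops to a single bond. C1-C5 rises to a double bond. C1-C6 drops to a single bond. The amino group and the hydroxyl group stay on C9 throughout, and the methyl group stays on C1. That is the whole step: one new bond and three bonds that change their order.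

Now the questions. How high is the saddle point above the open chain? And how much does that height move when you keep the structures and ask another level of theory for the energies? Before any energy, you need the convention: the level is B3LYP-D3(BJ)/def2-SVP in the gas phase and the energies are given in electronic energy, unless something else is named; a barrier is counted from the minimum at the reactant end of the path.

So what do the three levels say about the climb? The calculation gives the barriers side by side: with the saddle point and the minima on both sides kept as optimised at B3LYP-D3(BJ)/def2-SVP, the barrier in electronic energy above the minimum at the reactant end of the path in the gas phase comes to 45.7 kcal/mol at B3LYP/def2-SVP, 47.5 kcal/mol at M06-2X/def2-TZVP and 45.4 kcal/mol at B3LYP-D3(BJ)/def2-SVP.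

And the reaction energy? On the geometry's own level the calculation gives a reaction energy of 14.6 kcal/mol in electronic energy between the minima at the two ends of the path at B3LYP-D3(BJ)/def2-SVP in the gas phase. With the dispersion term left out you get a reaction energy of 14.3 kcal/mol in electronic energy between the minima at the two ends of the path at B3LYP/def2-SVP//B3LYP-D3(BJ)/def2-SVP in the gas phase. The other functional gives a reaction energy of 12.1 kcal/mol in electronic energy between the minima at the two ends of the path at M06-2X/def2-TZVP//B3LYP-D3(BJ)/def2-SVP in the gas phase.

Now set each barrier against the one on the geometry's own level, in that same sequence of levels. As the calculation has it, going from B3LYP-D3(BJ)/def2-SVP to B3LYP/def2-SVP//B3LYP-D3(BJ)/def2-SVP, in electronic energy in the gas phase, moves the barrier, counted from the minimum at the reactant end of the path, by 0.3 kcal/mol, which counts as about the same. And the other functional with its own basis set? There, going from B3LYP-D3(BJ)/def2-SVP to M06-2X/def2-TZVP//B3LYP-D3(BJ)/def2-SVP, in electronic energy in the gas phase, raises the barrier, counted from the minimum at the reactant end of the path, by 2.1 kcal/mol.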